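Student: In `C[C@@H:6]1[S:7][CH:2]=[C:8]1c1ccccc1>>C/[CH:6]=[C:8](\c1ccccc1)[CH:2]=[S:7]`, which bonds have to be made and broken, and what becomes of the atoms around them?

Tutor: S7-C6 has to break. On the product side, S7-C2 rises to a double bond and C8-C6 rises to a double bond, while C2-C8 drops to a single bond. As drawn, from left to right, this step is a four-electron ring opening of a 2H-thiete.

Start with the reactant, `C[C@@H:6]1[S:7][CH:2]=[C:8]1c1ccccc1`. It is a four-membered ring of C6, S7, C2 and C8, with sulfur as its one heteroatom. C2 is bonded to S7 and carries one hydrogen. C8 carries a phenyl group and is bonded to C6. C6 carries a methyl group and one hydrogen, and it is drawn as a stereocentre.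

The product, `C/[CH:6]=[C:8](/[CH:2]=[S:7])c1ccccc1`, is an open chain and a thioaldehyde. S7 is a terminal sulfur, bonded to C2 alone, and C2 is the chain's thioaldehyde carbon, with its hydrogen. C6 is an alkene carbon and is drawn with no stereocentre at that atom. The double bond between C8 and C6 is drawn with the methyl group on C6 and the phenyl group on C8 on the same side.

The two levels differ in how the energy is computed, not in the structures: the geometries are those of B3LYP-D3(BJ)/def2-SVP; all energies are electronic energies in the gas phase; a reaction energy is the difference between the reactant and the product, each at its lowest located minimum. For this step the calculation gives a reaction energy of -0.4 kcal/mol at M06-2X/def2-TZVP and of 0.0 kcal/mol at ωB97M-V/def2-TZVP: a shift of +0.4 kcal/mol. Over 106 counted steps of this class, the shift has a median of +1.4 kcal/mol, eight of ten from +0.6 kcal/mol to +2.1 kcal/mol; this step, one of those counted, lies under that span. Given a further step of the class, the reaction energy at ωB97M-V/def2-TZVP is estimated as the one at M06-2X/def2-TZVP plus 1.4 kcal/mol, allowing 0.8 kcal/mol, as far as that span reaches from the median; what the margin covers is the shift's spread among the counted steps, not the error of either level; 0.8 kcal/mol of margin on a median of 1.4 kcal/mol is more than half: what carries to a further step is the direction of the shift more than its size. Worked on this step, -0.4 kcal/mol plus 1.4 kcal/mol makes 1.0 kcal/mol; the calculation at ωB97M-V/def2-TZVP has 0.0 kcal/mol, 1.0 kcal/mol away, outside the margin; if the 1.4 kcal/mol is left out, the gap comes to 0.4 kcal/mol, which is less: this step fares better without the rule.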